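In the reaction `CCOC(=O)/[CH:8]=[CH:1]\[CH2:2][N:7]=[N+:9]=[N-:3]>>CCOC(=O)[C@@H:8]([CH:1]=[CH2:2])[N:3]=[N+:9]=[N-:7]`, the reactant carries an ethyl ester group on C8 and an azide chain on C2, at the two ends of a three-carbon unit, and its C1-C8 double bond is drawn with the ester carbon and C2 on the same side. As drawn, from left to right, this step is a [3,3]-sigmatropic shift of an allylic azide (Winstein rearrangement). The azide chain of the reactant runs N7, N9, N3, with N7 bound to C2, a formal positive charge on N9 and a formal negative charge on the terminal N3. The product is an isomer of the reactant: an ethyl ester with a terminal vinyl group, and with the azide on the carbon next to the carbonyl carbon. One bond is new on the product side, N3-C8, and one is gone, N7-C2. The nitrogen chain is now attached through its other end: N3 is the neutral nitrogen bound to carbon, and N7 is the terminal atom with the formal negative charge. C1-C8 drops to a single bond, and C2-C1 rises to a double bond. C2, a methylene carbon bound to nitrogen in the reactant, is the methylene end of the vinyl group in the product. C8, a doubly bonded carbon in the reactant, is a stereocentre in the product, drawn as one configuration, with N3 as its new neighbour. Throughout this class one molecule becomes another; the level is B3LYP-D3(BJ)/def2-SVP in the gas phase, for geometries and harmonic frequencies too; a reaction energy here is the product side's energy less the reactant side's, taken between the reactant and the product, each at its lowest located minimum. For this step the calculation gives a reaction energy of 4.7 kcal/mol in electronic energy and of 3.9 kcal/mol with zero-point energy: its correction is -0.8 kcal/mol. Zero-point energy is what vibrations hold even at absolute zero; no molecule is gained or lost here, so the correction reflects stiffer or softer vibrations, not more or fewer of them. Across all classes, over 14,077 computed steps in which one molecule becomes another (none larger than 26 non-hydrogen atoms), the corrections have their median at 0.0 kcal/mol; -0.9 kcal/mol to +1.8 kcal/mol holds four in five; for a step whose class is not counted, that gives: the electronic reaction energy as it stands, margin 1.8 kcal/mol. Narrowed to this class (108 counted steps) the median correction is -0.5 kcal/mol and four in five fall between -0.9 kcal/mol and -0.3 kcal/mol; this step's own correction lies inside that range. The finer rule puts the reaction energy with zero-point energy of a further step of the class at its electronic reaction energy less 0.5 kcal/mol, margin 0.4 kcal/mol, that range's farthest reach from its median; such a margin covers the correction alone and says nothing of how accurate either reaction energy is. Here the rule by the count of molecules leaves 4.7 kcal/mol as it stands, and the calculation gives 3.9 kcal/mol: a gap of 0.8 kcal/mol, inside that rule's margin of 1.8 kcal/mol. By the class's median, 4.7 kcal/mol less 0.5 kcal/mol, the estimate for this step is 4.2 kcal/mol: a gap of 0.3 kcal/mol to the computed 3.9 kcal/mol, inside the class's margin of 0.4 kcal/mol; the nearer estimate is the class's.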